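`FC(F)(F)[C:6]1=[CH:4][CH2:8]C[CH2:7]1>>FC(F)(F)[C:6]1=[CH:7]C[CH:8]=[CH:4]1.[H][H]`

`Cc1ccc([C:6]2=[CH:4][CH2:8]C[CH2:7]2)cc1>>Cc1ccc([C:6]2=[CH:7]C[CH:8]=[CH:4]2)cc1.[H][H]`

Each of the two reactions drawn here, read from left to right, is a loss of dihydrogen from a five-membered ring (a 1,4-elimination across the ring).

Swap one group on C6 and the trifluoromethyl member becomes the 4-methylphenyl member; every other atom of the two drawings stays the same. The trifluoromethyl member starts from a cyclopentene with a trifluoromethyl group on the alkene carbon C6, and the 4-methylphenyl member starts from the same ring with a 4-methylphenyl group on C6. Going round the ring from C6, you meet C4, C8, an unlabelled methylene carbon and C7, which closes back onto C6. The double bond of the starting ring joins C4 and C6. C8 carries H8 and C7 carries H7. In both members H8-C8 and C7-H7 break and H8-H7 forms, so the two hydrogens leave as one molecule. In the ring, C4-C6 drops to a single bond, while C8-C4 and C6-C7 each rise to a double bond. The changed group sits on C6, which holds no reacting hydrogen; C6 is bonded directly to C7 and to C4, and lies two bonds from C8. Each reaction gives dihydrogen and a cyclopentadiene with its group still on C6.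

Both members' barriers are counted from the reactant at its lowest located minimum; at 1.0 kcal/mol or less a gap counts as too close to call; every barrier below is an electronic energy in the gas phase; the geometries come from B3LYP-D3(BJ)/def2-SVP for both levels.

At M06-2X/def2-TZVP one finds a barrier of 66.8 kcal/mol for the trifluoromethyl member and of 65.6 kcal/mol for the 4-methylphenyl member; the gap is 1.2 kcal/mol, and the lower barrier is the 4-methylphenyl member's.

At ωB97M-V/def2-TZVP the calculation gives 65.7 kcal/mol for the trifluoromethyl member and 64.5 kcal/mol for the 4-methylphenyl member; the 4-methylphenyl member's is the lower by 1.2 kcal/mol.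

The trifluoromethyl member's barrier moves by -1.1 kcal/mol from M06-2X/def2-TZVP to ωB97M-V/def2-TZVP, the 4-methylphenyl member's by -1.1 kcal/mol; the gap, the 4-methylphenyl member's barrier less the trifluoromethyl member's, stays at -1.2 kcal/mol: no move, to the tenth.

Over 213 counted pairs, made of 178 reactions of this class, a single barrier moves by a median of 1.1 kcal/mol, the gap of a pair by a median of 0.1 kcal/mol, signs left aside; eight of ten gaps keep within 0.2 kcal/mol; of the 75 pairs whose gap is called at M06-2X/def2-TZVP, the order is kept at ωB97M-V/def2-TZVP by 65, turned round by none and too close to call for 10; this pair is among those counted.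

Should a further pair of this class come up, take the gap at M06-2X/def2-TZVP as the estimate of the gap at ωB97M-V/def2-TZVP, usually to within 0.2 kcal/mol; against a gap's 0.1 kcal/mol, a barrier's own median move is 1.1 kcal/mol: twice as much or more; these numbers are on the change of level alone, not on how true either level is.

The gap of this pair moves by 0.0 kcal/mol, which lies within the 0.2 kcal/mol of eight in ten; and the order stands: the lower barrier is the 4-methylphenyl member's at M06-2X/def2-TZVP and at ωB97M-V/def2-TZVP.

How often such an estimate holds was counted on some computed cases of the class; for further cases it may hold less often.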